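Question: for the step `O[C:6]1([OH:1])CC[NH:5]1.C[N:3]=[CH2:8]>>C[N:3]([CH3:8])[NH:5]CC[C:6](O)=[O:1]`, how high is the barrier, and how far does the number differ from one level of theory to another?

Answer. Two bonds form, C8-H1 and N3-N5. Two bonds break, O1-H1 and N5-C6. The reactant `O[C:6]1([OH:1])CC[NH:5]1` is a four-membered ring in which C6 carries two hydroxyl groups and is joined to the ring nitrogen N5. Its partner `[CH2:8]=[N:3]C` holds a double bond between N3 and its methylene carbon C8. When N5-C6 breaks, the four-membered ring opens. C6-O1 rises to a double bond, and C6 ends as the carbon of the carboxylic acid group in `C[N:3]([CH3:8])[NH:5]CC[C:6](=[O:1])O`. H1 leaves O1 for C8, which turns the methylene end into a methyl group, and C8-N3 drops to a single bond. N3 ends joined to N5. At the saddle point the reacting atoms form a ring of six atoms: N3, C8, H1, O1, C6 and N5.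

The saddle point and the minima on both sides were optimised at B3LYP-D3(BJ)/def2-SVP; each other level is a single point on those geometries. What does each level give for the barrier? By how much does each stand apart from the geometry's own level?

As for the convention, barriers are counted from the separated molecules; unless something else is named they are given in electronic energy, in the gas phase, at B3LYP-D3(BJ)/def2-SVP. The optimised structures themselves yield a 45.6 kcal/mol barrier in electronic energy above the separated molecules at B3LYP-D3(BJ)/def2-SVP in the gas phase. The next single point gives a 51.8 kcal/mol barrier in electronic energy above the separated molecules at B3LYP/def2-SVP//B3LYP-D3(BJ)/def2-SVP in the gas phase. The remaining single point arrives at a 58.4 kcal/mol barrier in electronic energy above the separated molecules at M06-2X/def2-TZVP//B3LYP-D3(BJ)/def2-SVP in the gas phase.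

Now the shifts, in the same order of levels. Set against B3LYP-D3(BJ)/def2-SVP, B3LYP/def2-SVP//B3LYP-D3(BJ)/def2-SVP raises the barrier, counted from the separated molecules, by 6.1 kcal/mol, both in electronic energy in the gas phase. Set against B3LYP-D3(BJ)/def2-SVP, M06-2X/def2-TZVP//B3LYP-D3(BJ)/def2-SVP raises the barrier, counted from the separated molecules, by 12.7 kcal/mol, both in electronic energy in the gas phase.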